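`N#C/[CH:4]=[CH:1]/[CH:9]=[CH2:7].CC(C)[CH:8]=[O:2]`

A ring of six atoms, running C7, C9, C1, C4, O2 and C8 and back to C7, contains every bond that changes in this reaction, and the two molecules meet along the exo approach. Four of these atoms belong to the diene `C=C/C=C/C#N`, labelled `N#C/[CH:4]=[CH:1]/[CH:9]=[CH2:7]`, an open chain with two carbon-carbon double bonds joined through a central single bond. C7 is its unsubstituted methylene end. C9 and C1, the two inner carbons, carry one hydrogen each. C4, the other end of the diene, carries one hydrogen and the cyano group. The remaining two atoms belong to the aldehyde `CC(C)C=O`, labelled `CC(C)[CH:8]=[O:2]`. C8 is its carbonyl carbon and O2 its oxygen, and C8 bears one hydrogen and an isopropyl group.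

As drawn, two bonds form and none breaks. The methylene end meets the carbonyl carbon, and C7-C8 forms; the oxygen meets the cyano-bearing end of the diene, and C4-O2 forms. In the same step C8-O2, C7-C9 and C1-C4 each drop to a single bond, and C9-C1 rises to a double bond.

The product `CC(C)[C@@H:8]1[CH2:7][CH:9]=[CH:1][C@@H:4](C#N)[O:2]1` is a dihydropyran, a six-membered ring with one oxygen atom. In it O2 is bonded to both C4 and C8. The cyano group stays on C4, and the isopropyl group stays on C8, so each group sits on a ring carbon next to the oxygen. C7 is now a ring methylene between C8 and C9, with no substituent. C9 and C1 each keep their one hydrogen. C4 and C8 are both stereocentres, each with one hydrogen, and the drawn product specifies the configuration at both.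

For this reaction's class there is a card, counted over 36 reactions that we computed ourselves; as drawn, each is a hetero-Diels-Alder reaction of a diene with a heterodienophile, and each has a path that joins its two ends; all of them are computed here along the path that takes the exo approach, and pair butadiene or a 1-substituted open-chain diene with an aliphatic aldehyde. Energies are electronic energies at ωB97M-V/def2-TZVP//B3LYP-D3(BJ)/def2-SVP in the gas phase; a barrier counts from the separated molecules. The card's barriers have a median of 27.4 kcal/mol; eight of ten lie between 21.1 kcal/mol and 30.8 kcal/mol. The card's test on itself: each member is left out in turn and given the median of the others; the mean absolute error is 2.8 kcal/mol, and 50% of the estimates lie within two kcal/mol. The card's estimate for this reaction, made without it, comes to 27.4 kcal/mol. Calculated, the barrier is 29.9 kcal/mol. That lies inside the span of the card's middle eight tenths. The estimate missed by 2.5 kcal/mol, too low; that is about as large as the card's mean error of 2.8 kcal/mol. At the saddle point, for C7-C8 eight of ten of the card's reactions have 2.00 Å to 2.19 Å, the card estimates 2.08 Å, and the calculation gives 1.97 Å; for C4-O2 eight of ten of the card's reactions have 1.87 Å to 2.05 Å, the card estimates 1.97 Å, and the calculation gives 2.06 Å. Judged by how far the bond changes have come, the transition state is central.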